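Which groups sit on the reacting atoms of `C=C/[CH:3]=[N+:7](/C)[O-:6].C/[CH:8]=[CH:9]/C(F)(F)F>>C=C[C@H:3]1[N:7](C)[O:6][C@@H:9](C(F)(F)F)[C@@H:8]1C`? C3 carries a vinyl group and a double bond to N7, and N7 bears a methyl group and O6. On the alkene, C8 bears a methyl group and C9 a trifluoromethyl group. The step drawn here, read from left to right, is a 1,3-dipolar cycloaddition of a nitrone to an alkene. C3-C8 forms and O6-C9 forms, closing a ring of five atoms: C3, N7, O6, C9 and C8. C3-N7 and C8-C9 each drop to a single bond. The saddle point here is the endo one, with methyl as the reference group.

How high should the climb be? The forecaster reasoned that the trifluoromethyl group would lower the alkene's empty orbital and speed attack by the nitrone. The forecaster expected the substituents on both alkene carbons to work against that. It also expected the conjugation of the vinyl group to be partly lost as C3 pyramidalized. The forecaster concluded that the barrier would stand a little above that of an unsubstituted terminal alkene. For the energy of the whole step, the forecaster reasoned that exchanging two pi bonds for two sigma bonds would be strongly downhill. The forecaster expected the lost conjugation and the three adjacent stereocentres to trim that somewhat.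

Before any height can be named, a convention is needed: energies are given in electronic energy at ωB97M-V/def2-TZVP//B3LYP-D3(BJ)/def2-SVP in the gas phase and a barrier is counted from the separated molecules, unless something else is named. The calculation finds a barrier of 16.7 kcal/mol at ωB97M-V/def2-TZVP//B3LYP-D3(BJ)/def2-SVP in the gas phase, in electronic energy, above the separated molecules. On the height of this climb, the blind forecast of 18.5 kcal/mol for the barrier in electronic energy above the separated molecules at ωB97M-V/def2-TZVP//B3LYP-D3(BJ)/def2-SVP in the gas phase was 1.8 kcal/mol too high, which counts as a hit.

Is electronic energy the whole cost? Zero-point vibration brings a barrier of 18.0 kcal/mol at ωB97M-V/def2-TZVP//B3LYP-D3(BJ)/def2-SVP in the gas phase, in electronic energy with zero-point energy, above the separated molecules. Enthalpy gives a barrier of 17.3 kcal/mol at ωB97M-V/def2-TZVP//B3LYP-D3(BJ)/def2-SVP in the gas phase, in enthalpy, above the separated molecules. Free energy is the next question, and the harmonic treatment yields a barrier of 31.8 kcal/mol at ωB97M-V/def2-TZVP//B3LYP-D3(BJ)/def2-SVP in the gas phase, in free energy (harmonic, 1 atm), above the separated molecules. But how far can soft vibrations be trusted as harmonic? The treatment of low modes after Grimme gives each vibration an entropy between that of a harmonic oscillator and that of a free rotor, closer to the rotor the softer the vibration, while zero-point energy and enthalpy stay harmonic. With that treatment comes a barrier of 32.2 kcal/mol at ωB97M-V/def2-TZVP//B3LYP-D3(BJ)/def2-SVP in the gas phase, in free energy (low modes after Grimme, 1 atm), above the separated molecules. The standard state remains to be asked about. The harmonic route then has a barrier of 29.9 kcal/mol at ωB97M-V/def2-TZVP//B3LYP-D3(BJ)/def2-SVP in the gas phase, in free energy (harmonic, 1 M), above the separated molecules. The low-mode route has a barrier of 30.3 kcal/mol at ωB97M-V/def2-TZVP//B3LYP-D3(BJ)/def2-SVP in the gas phase, in free energy (low modes after Grimme, 1 M), above the separated molecules.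

Must the count start from the separated molecules? The two partners also form a complex, and from that minimum the calculation has a barrier of 20.2 kcal/mol at ωB97M-V/def2-TZVP//B3LYP-D3(BJ)/def2-SVP in the gas phase, in electronic energy, above the complex of the two partners. The same zero in free energy carries a barrier of 23.1 kcal/mol at ωB97M-V/def2-TZVP//B3LYP-D3(BJ)/def2-SVP in the gas phase, in free energy (low modes after Grimme, 1 atm), above the complex of the two partners. How far apart do the two zeros lie? Counted from the complex of the two partners the barrier in electronic energy at B3LYP-D3(BJ)/def2-SVP in the gas phase is 6.0 kcal/mol higher than counted from the separated molecules. One caution: in a basis of this size each partner borrows the other's basis functions once the two are close, which lowers the complex and the transition state by a few kcal/mol against the separated molecules (basis-set superposition).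

Where does the step lead? The path has a -23.4 kcal/mol reaction energy at ωB97M-V/def2-TZVP//B3LYP-D3(BJ)/def2-SVP in the gas phase, in electronic energy, between the minima at the two ends of the path. The smaller basis has a -14.7 kcal/mol reaction energy at B3LYP-D3(BJ)/def2-SVP in the gas phase, in electronic energy, between the minima at the two ends of the path. The free molecules have a -31.1 kcal/mol reaction energy at ωB97M-V/def2-TZVP//B3LYP-D3(BJ)/def2-SVP in the gas phase, in electronic energy, between the separate, relaxed molecules of the two sides. The blind forecast of -28.0 kcal/mol for the reaction energy in electronic energy between the separate, relaxed molecules of the two sides at ωB97M-V/def2-TZVP//B3LYP-D3(BJ)/def2-SVP in the gas phase was 3.1 kcal/mol too high.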